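Take nothing on trust and look first at what sits on the reacting atoms in `C1COC([C:5]#[CH:7])O1.C[BH:9]C>>C[B:9](C)[C:5](C1OCCO1)=[CH2:7]`. One partner holds a five-membered ring with two oxygen atoms, both bonded to the same ring carbon. That ring carbon is bonded to C5, and C5 is joined by a triple bond to the terminal carbon C7, which carries one hydrogen. B9 carries two methyl groups and H9. In the product, C5 bears both the ring and the boron, and C7 bears two hydrogens. Two bonds form, C5-B9 and C7-H9, and one breaks, B9-H9.

The step drawn here, read from left to right, is a hydroboration of an alkyne by a free monomeric borane, boron and hydrogen adding to one side over four centres.

What has to be known now? How high is the saddle point of this step? Which number deserves the name barrier, when one saddle point can be quoted in several kinds of energy? And where does the step end?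

A barrier needs a convention, and here it is this: unless something else is named, barriers are counted from the complex of the two partners and given in electronic energy, in the gas phase, at ωB97M-V/def2-TZVP//B3LYP-D3(BJ)/def2-SVP. On that convention, the calculation finds a barrier of 6.5 kcal/mol above the complex of the two partners, in electronic energy at ωB97M-V/def2-TZVP//B3LYP-D3(BJ)/def2-SVP in the gas phase.

A sceptic asks next about the vibrations. What does the zero-point energy do to that value? With it included, the step has a barrier of 7.5 kcal/mol above the complex of the two partners, in electronic energy with zero-point energy at ωB97M-V/def2-TZVP//B3LYP-D3(BJ)/def2-SVP in the gas phase. And the enthalpy? The saddle point then stands at a barrier of 6.2 kcal/mol above the complex of the two partners, in enthalpy at ωB97M-V/def2-TZVP//B3LYP-D3(BJ)/def2-SVP in the gas phase.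

What about free energy, the quantity usually quoted for a barrier? With every vibration treated as harmonic, the step has a barrier of 10.1 kcal/mol above the complex of the two partners, in free energy (harmonic, 1 atm) at ωB97M-V/def2-TZVP//B3LYP-D3(BJ)/def2-SVP in the gas phase.

Can the softest vibrations be trusted in that treatment? The treatment of low modes after Grimme gives each vibration an entropy between that of a harmonic oscillator and that of a free rotor, the softer the vibration, the closer to the rotor, while zero-point energy and enthalpy stay harmonic. Treated this way, the step has a barrier of 9.3 kcal/mol above the complex of the two partners, in free energy (low modes after Grimme, 1 atm) at ωB97M-V/def2-TZVP//B3LYP-D3(BJ)/def2-SVP in the gas phase.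

What of the standard state? For the harmonic treatment, the calculation arrives at a barrier of 10.1 kcal/mol above the complex of the two partners, in free energy (harmonic, 1 M) at ωB97M-V/def2-TZVP//B3LYP-D3(BJ)/def2-SVP in the gas phase. For the treatment after Grimme, the step has a barrier of 9.3 kcal/mol above the complex of the two partners, in free energy (low modes after Grimme, 1 M) at ωB97M-V/def2-TZVP//B3LYP-D3(BJ)/def2-SVP in the gas phase.

Where does the step lead?

The path shows a reaction energy of -52.4 kcal/mol between the minima at the two ends of the path, in electronic energy at B3LYP-D3(BJ)/def2-SVP in the gas phase.

The step has a reaction energy of -49.6 kcal/mol between the minima at the two ends of the path, in electronic energy at ωB97M-V/def2-TZVP//B3LYP-D3(BJ)/def2-SVP in the gas phase.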